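`Cl[C:2]1=[CH:10][CH2:5][CH2:1][CH:4]=[CH:3]1.N#C/[CH:8]=[CH:7]/C#N`

Which of the bonds H5-C8, H1-C7, H5-C5 and C1-H1 have to be made, and which broken, in `Cl[C:2]1=[CH:10][CH2:5][CH2:1][CH:4]=[CH:3]1.N#C/[CH:8]=[CH:7]/C#N>>Cl[c:2]1[cH:10][cH:5][cH:1][cH:4][cH:3]1.N#C[CH2:8][CH2:7]C#N`?

The step drawn here, read from left to right, is a transfer of two hydrogens from a dihydroarene to an alkene, drawn as one step.

What stands on the left? One molecule is a six-membered carbon ring with chlorine on C2 and with C2-C10 and C4-C3 drawn as double bonds. The two remaining ring atoms, C5 and C1, are neighbours, and each carries two hydrogens: H5 is one of those on C5, H1 one of those on C1. The other molecule is an alkene with C8-C7 drawn double, one cyano group and one hydrogen on each of these carbons, and the two cyano groups trans as drawn.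

What stands on the right? One molecule is chlorobenzene. The other is a saturated chain in which C8 and C7 each bear a cyano group and two hydrogens.

Which bonds are new, and which are gone? H5-C8 and H1-C7 are new; H5-C5 and C1-H1 are gone. H5 passes from C5 to C8, and H1 passes from C1 to C7. C8-C7 drops to a single bond. C5-C1, C5-C10, C1-C4 and C3-C2, each drawn single on the left, gain double-bond character in the benzene ring. C4-C3 and C2-C10, drawn double on the left, are bonds of that same ring.

What sits at C5 and C1 on the right? Each bears one hydrogen.

Electronic energies in the gas phase are used throughout; only the level of the energy changes: the geometries are those of B3LYP-D3(BJ)/def2-SVP; a reaction energy is the difference between the separate, relaxed molecules of the two sides.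

For this step the calculation gives a reaction energy of -39.5 kcal/mol at M06-2X/def2-TZVP and of -39.0 kcal/mol at ωB97M-V/def2-TZVP: a shift of +0.5 kcal/mol.

In this class, with 42 steps counted, the shift has a median of +0.6 kcal/mol, eight of ten from +0.4 kcal/mol to +0.8 kcal/mol; this step is among those counted and lies inside that span.

Given a further step of the class, the reaction energy at ωB97M-V/def2-TZVP is estimated as the one at M06-2X/def2-TZVP plus 0.6 kcal/mol; the margin is 0.2 kcal/mol, that span's farthest reach from its median; what the margin covers is the shift's spread among the counted steps, not the error of either level.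

On this step: -39.5 kcal/mol plus 0.6 kcal/mol gives -38.9 kcal/mol, where ωB97M-V/def2-TZVP gives -39.0 kcal/mol, a gap of 0.1 kcal/mol, inside the margin.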